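`CCOC(=O)[C:3](=[CH2:2])[CH2:7][Se@:5](C)=[O:6]`

Five atoms close the ring in which the bonds change at the transition state: C2, C3, C7, Se5 and O6. They belong to the step `CCOC(=O)[C:3](=[CH2:2])[CH2:7][Se@:5](C)=[O:6]>>CCOC(=O)[C:3]([CH2:2][O:6][Se:5]C)=[CH2:7]`. In the reactant, C3 carries the ester group and a double bond to the methylene end C2, and C7 links C3 to Se5, which bears a methyl group and the doubly bonded O6. Across the step, C2-O6 forms and C7-Se5 breaks. C3-C7 rises to a double bond, C2-C3 drops to a single bond, and Se5-O6 drops to a single bond. The product holds the chain C2, O6, Se5, with the methyl group on selenium, and C7 is the new methylene end.

The step drawn here, read from left to right, is a [2,3]-sigmatropic rearrangement of an allylic sulfoxide or selenoxide (the Mislow-Evans type).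

How high does the saddle point stand above the reactant? And how far does that figure depend on the kind of energy quoted, on the treatment of the low modes and on the standard state?

Here the level is ωB97M-V/def2-TZVP//B3LYP-D3(BJ)/def2-SVP in the gas phase, energies are told in electronic energy and a barrier is measured from the reactant at its lowest located minimum, save where something else is named. The calculation assigns the step a barrier that comes to 13.8 kcal/mol above the reactant at its lowest located minimum, in electronic energy at ωB97M-V/def2-TZVP//B3LYP-D3(BJ)/def2-SVP in the gas phase. Zero-point energy comes next, and the step then shows a barrier that comes to 13.3 kcal/mol above the reactant at its lowest located minimum, in electronic energy with zero-point energy at ωB97M-V/def2-TZVP//B3LYP-D3(BJ)/def2-SVP in the gas phase. The method used for the geometries offers the same comparison. At B3LYP-D3(BJ)/def2-SVP in the gas phase, electronic energy with zero-point energy in place of electronic energy moves the barrier, counted from the reactant at its lowest located minimum, by 0.5 kcal/mol: the two values count as about the same. Enthalpy is the following kind of energy, and here the step has a barrier that comes to 13.0 kcal/mol above the reactant at its lowest located minimum, in enthalpy at ωB97M-V/def2-TZVP//B3LYP-D3(BJ)/def2-SVP in the gas phase. For the method of the geometries, at B3LYP-D3(BJ)/def2-SVP in the gas phase, enthalpy in place of electronic energy moves the barrier, counted from the reactant at its lowest located minimum, by 0.8 kcal/mol: the two values count as about the same. The free energy, with every vibration treated as harmonic, gives a barrier that comes to 13.5 kcal/mol above the reactant at its lowest located minimum, in free energy (harmonic, 1 atm) at ωB97M-V/def2-TZVP//B3LYP-D3(BJ)/def2-SVP in the gas phase. The low modes are the next choice, and their treatment after Grimme brings a barrier that comes to 13.4 kcal/mol above the reactant at its lowest located minimum, in free energy (low modes after Grimme, 1 atm) at ωB97M-V/def2-TZVP//B3LYP-D3(BJ)/def2-SVP in the gas phase.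

A standard state is the concentration at which every species is taken to stand when a free energy is quoted; for a dissolved species that reference is a fixed molarity, for a gas a fixed pressure. The molar reference with harmonic modes gives a barrier that comes to 13.5 kcal/mol above the reactant at its lowest located minimum, in free energy (harmonic, 1 M) at ωB97M-V/def2-TZVP//B3LYP-D3(BJ)/def2-SVP in the gas phase. With the low modes after Grimme, the molar reference gives a barrier that comes to 13.4 kcal/mol above the reactant at its lowest located minimum, in free energy (low modes after Grimme, 1 M) at ωB97M-V/def2-TZVP//B3LYP-D3(BJ)/def2-SVP in the gas phase.

Where does the step lead? The step shows a reaction energy of -12.6 kcal/mol between the minima at the two ends of the path, in electronic energy at ωB97M-V/def2-TZVP//B3LYP-D3(BJ)/def2-SVP in the gas phase. The same path shows a reaction energy of -16.6 kcal/mol between the minima at the two ends of the path, in electronic energy at B3LYP-D3(BJ)/def2-SVP in the gas phase.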